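The hydrogen member is drawn as `CC[C:5](=[CH2:2])[O:4][B:6](C)C.[CH2:3]=[O:8]>>CC[C:5]([CH2:2][CH2:3][O:8][B:6](C)C)=[O:4]`, and the methyl member as `CC[C:5](=[CH2:2])[O:4][B:6](C)C.C[CH:3]=[O:8]>>CC[C:5]([CH2:2][C@@H:3](C)[O:8][B:6](C)C)=[O:4]`.

Taken from left to right as drawn, each of the two reactions is an aldol addition of a boron enolate to an aldehyde over a ring of six in which boron passes from the enolate's oxygen to the aldehyde's.

Both reactions start from one boron enolate, `CC[C:5](=[CH2:2])[O:4][B:6](C)C`: C2 is a methylene end double-bonded to C5, C5 carries an ethyl group and O4, and O4 is joined to B6, which bears two methyl groups. Its partner on the left-hand side is an aldehyde with a double bond between C3 and O8: `[CH2:3]=[O:8]` in the hydrogen member, `C[CH:3]=[O:8]` in the methyl member. The right-hand side of each reaction is one molecule, `CC[C:5]([CH2:2][CH2:3][O:8][B:6](C)C)=[O:4]` in the hydrogen member and `CC[C:5]([CH2:2][C@@H:3](C)[O:8][B:6](C)C)=[O:4]` in the methyl member: a ketone with a chain running from C5 through C2 and C3 to O8, and B6 is attached to O8. On the right-hand side, C2-C3 forms and B6-O8 forms, and O4-B6 breaks. C5-O4 rises to a double bond; C2-C5 drops to a single bond, and O8-C3 drops to a single bond. The one group changed stands on C3, an atom whose bonds change. The hydrogen member has a hydrogen in that position and the methyl member a methyl group, and on both sides of the reaction this group is attached directly to C3: on the left-hand side C3 is the aldehyde carbon, and on the right-hand side it is the carbon joined to C2 and O8.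

The same structures, those optimised at B3LYP-D3(BJ)/def2-SVP, are used at both levels; lower means more negative or less positive, and a lower member is named only where the two differ by more than 1.0 kcal/mol; the reaction energies compared are electronic ones, for the gas phase; one definition serves both members: right-hand side less left-hand side, taken between the separate, relaxed molecules of the two sides.

For the reaction energy at B3LYP-D3(BJ)/def2-SVP the calculation returns -37.4 kcal/mol for the hydrogen member and -32.0 kcal/mol for the methyl member; the difference comes to 5.4 kcal/mol, and the lower value belongs to the hydrogen member.

At ωB97M-V/def2-TZVP the reaction energy of the hydrogen member is -35.8 kcal/mol and that of the methyl member -30.7 kcal/mol: the hydrogen member is lower in reaction energy by 5.1 kcal/mol.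

Run the methyl member's reaction forwards and the hydrogen member's backwards, on paper: the energy of that exchange is the methyl member's reaction energy less the hydrogen member's.

As the level changes, the hydrogen member's reaction energy shifts by +1.6 kcal/mol, the methyl member's by +1.3 kcal/mol; with its sign, the difference is +5.4 kcal/mol before and +5.1 kcal/mol after the change, 0.3 kcal/mol apart.

For 43 counted pairs from 38 reactions of the class, a pair's difference changes by a median of 0.3 kcal/mol, against 1.4 kcal/mol for a reaction energy alone, both as sizes; in eight pairs out of ten the change is 0.8 kcal/mol or less; ranking is possible at B3LYP-D3(BJ)/def2-SVP for 29 pairs: at ωB97M-V/def2-TZVP the ranking comes out the same in 27, opposite in none, too close to call in 2; the pairs counted for the class include this pair.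

In the case of one more pair from this class, carry the difference at B3LYP-D3(BJ)/def2-SVP over unchanged; eight times out of ten the difference at ωB97M-V/def2-TZVP lies within 0.8 kcal/mol of that; of the 29 ranked pairs the ranking survives in 27; single reaction energies are shifted at least twice as much, 1.4 kcal/mol against 0.3 kcal/mol in the median; the counts compare one setting with the other and give no verdict on either level.

Held against that rule, this pair's difference changes by 0.3 kcal/mol, within the rule's 0.8 kcal/mol; the ranking is the same both times: the hydrogen member lies lower at B3LYP-D3(BJ)/def2-SVP and at ωB97M-V/def2-TZVP.

How often such an estimate holds was counted on some computed cases of the class; for further cases it may hold less often.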